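`c1(C(O)=O)c(=O)c2c(n(CC)c1)n[c:8]([c:1](c2)F)[N:4]1[CH2:6][CH2:7][N:3]([CH2:5][CH2:2]1)C=O`

The part that moves is the saturated ring C6-C7-N3-C5-C2-N4 of this molecule: `c1(C(O)=O)c(=O)c2c(n(CC)c1)n[c:8]([c:1](c2)F)[N:4]1[CH2:6][CH2:7][N:3]([CH2:5][CH2:2]1)C=O`. The motion is a piperazine ring passing out of its chair. N3 and N4 face each other across that ring, with the carbon pairs C2-C5 and C6-C7 running between them. The origin of energies and structures is OrbMol v2, which is a neural network potential.

The ring carbons C2, C5, C6 and C7 each carry hydrogens and no other group, leaving the substituents on the nitrogens as the passengers on this ride. N3 carries a formyl group, its carbonyl carbon bonded straight to the ring nitrogen. N4 is bonded to C8, a carbon of the fused aromatic core, and the C8-N4 bond is the single link between the moving ring and that core. On one side of C8 sits C1, which bears the fluorine; on the other side sits a ring nitrogen. Out on the far edge of the core are a ketone, a carboxylic acid and an ethyl group on the second ring nitrogen.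

The drawing leaves the shape open. What form does the ring reach when it leaves its starting shape? Does N3 hold its three bonds in a single plane during the move? How far does the core turn about C8-N4? What does the step cost?

A chair lies at the start and a twist-boat at the end. The potential stands in for ωB97M-V in def2-TZVPD. At the top of the barrier the sum of the three bond angles at N3 comes to 360°; it is about 360° in the chair and about 355° in the twist-boat. At the top of the barrier the twist about C8-N4 (zero when flat) comes to about 50°.

The zero is the starting form, with gas-phase electronic energy. The step takes a barrier of 6.9 kcal/mol. One initial conformer underlies the barrier. Counted from the start, the final form is 4.2 kcal/mol higher. That leaves 2.7 kcal/mol for the reverse step. The inverted chair lies beyond this step and was not computed.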